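Let us read the board from left to right, `Br[C:5]([CH:2]=[CH2:1])=[CH2:7].CCOC[CH:9]=[O:4]>>CCOC[C@H:9]1[CH2:7][C:5](Br)=[CH:2][CH2:1][O:4]1`, and start with what sits on the reacting atoms. On the left we have a chain of four carbons, C7, C5, C2 and C1, and both of its ends, C7 and C1, are methylene ends. The bromine sits on C5, right next to C7, and C2 carries one hydrogen. In the partner, C9 carries one hydrogen and the ethoxymethyl group, and it is double-bonded to O4.

Now we hold the two sides against each other. C7-C9 forms, and C1-O4 forms. C7-C5 drops to a single bond, C2-C1 drops to a single bond, and C9-O4 drops to a single bond, while C5-C2 rises to a double bond. The bromine stays on C5 and the ethoxymethyl group stays on C9. The product is a six-membered ring made of C9, C7, C5, C2, C1 and O4, with O4 as its one ring oxygen.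

As drawn, from left to right, this step is a hetero-Diels-Alder reaction of a diene with a heterodienophile.

Between the two sides lies a saddle point. There the reacting atoms form a ring of six atoms, and the shape is exo. The saddle point and the minima on both sides were optimised at B3LYP-D3(BJ)/def2-SVP, and every other level we use here is a single point on those geometries.

So we have three questions on the board. How high is the saddle point? How much does that number differ from level to level? And what does the reaction energy come to at each level?

Energies are given in electronic energy at B3LYP-D3(BJ)/def2-SVP in the gas phase and a barrier is counted from the separated molecules, unless something else is named.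

We take the shifts in the barrier before the barriers themselves, and we start from the geometry's own level each time. From B3LYP-D3(BJ)/def2-SVP to B3LYP-D3(BJ)/def2-TZVP//B3LYP-D3(BJ)/def2-SVP the barrier, counted from the separated molecules, rises by 4.0 kcal/mol; both barriers are in electronic energy in the gas phase. Next on the board, from B3LYP-D3(BJ)/def2-SVP to M06-2X/def2-TZVP//B3LYP-D3(BJ)/def2-SVP the barrier, counted from the separated molecules, rises by 6.0 kcal/mol; both barriers are in electronic energy in the gas phase. We turn to the third level: from B3LYP-D3(BJ)/def2-SVP to PBE0-D3(BJ)/def2-SVP//B3LYP-D3(BJ)/def2-SVP the barrier, counted from the separated molecules, falls by 1.7 kcal/mol; both barriers are in electronic energy in the gas phase. For the fourth, from B3LYP-D3(BJ)/def2-SVP to ωB97X-D/def2-SVP//B3LYP-D3(BJ)/def2-SVP the barrier, counted from the separated molecules, rises by 3.7 kcal/mol; both barriers are in electronic energy in the gas phase. And for the fifth, from B3LYP-D3(BJ)/def2-SVP to ωB97X-D/def2-TZVP//B3LYP-D3(BJ)/def2-SVP the barrier, counted from the separated molecules, rises by 7.1 kcal/mol; both barriers are in electronic energy in the gas phase.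

With the shifts written up, we put the barriers themselves beside them, in the same order of levels. On the geometries optimised at B3LYP-D3(BJ)/def2-SVP, the saddle point's and those of the minima on both sides, the barrier in electronic energy above the separated molecules in the gas phase comes to 17.9 kcal/mol at B3LYP-D3(BJ)/def2-SVP, 21.9 kcal/mol at B3LYP-D3(BJ)/def2-TZVP, 23.9 kcal/mol at M06-2X/def2-TZVP, 16.2 kcal/mol at PBE0-D3(BJ)/def2-SVP, 21.6 kcal/mol at ωB97X-D/def2-SVP and 25.0 kcal/mol at ωB97X-D/def2-TZVP.

Now the other end of the path, the product against the two reactants, level by level. We begin at the geometry's own level with a reaction energy that comes to -31.3 kcal/mol between the separate, relaxed molecules of the two sides, in electronic energy at B3LYP-D3(BJ)/def2-SVP in the gas phase, and beside it we write a reaction energy that comes to -23.0 kcal/mol between the separate, relaxed molecules of the two sides, in electronic energy at B3LYP-D3(BJ)/def2-TZVP//B3LYP-D3(BJ)/def2-SVP in the gas phase. The next two entries are a reaction energy that comes to -30.3 kcal/mol between the separate, relaxed molecules of the two sides, in electronic energy at M06-2X/def2-TZVP//B3LYP-D3(BJ)/def2-SVP in the gas phase and a reaction energy that comes to -39.6 kcal/mol between the separate, relaxed molecules of the two sides, in electronic energy at PBE0-D3(BJ)/def2-SVP//B3LYP-D3(BJ)/def2-SVP in the gas phase. The board closes with a reaction energy that comes to -36.5 kcal/mol between the separate, relaxed molecules of the two sides, in electronic energy at ωB97X-D/def2-SVP//B3LYP-D3(BJ)/def2-SVP in the gas phase and a reaction energy that comes to -28.9 kcal/mol between the separate, relaxed molecules of the two sides, in electronic energy at ωB97X-D/def2-TZVP//B3LYP-D3(BJ)/def2-SVP in the gas phase.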